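Bonds to make in `O=C(C(F)(F)F)[C:6]#[N+:8][S-:7].C[C:1](c1c(F)c(F)c(F)c(F)c1F)=[O:5]>>C[C@@:1]1(c2c(F)c(F)c(F)c(F)c2F)[S:7][N:8]=[C:6](C(=O)C(F)(F)F)[O:5]1`: C6-O5 and S7-C1. No bond on the drawing is cut outright. O5-C1 drops to a single bond, and C6-N8, triple on the left, stands double on the right. Walk round the product: C1 is joined to S7, S7 to N8, N8 to C6, C6 to O5 and O5 back to C1, so a ring closes. The ring as drawn has five atoms. C1 carries the methyl group and the pentafluorophenyl ring, C6 keeps the trifluoroacetyl group, and the formal charges on N8 and S7 are gone in the product.

The step drawn here, read from left to right, is a 1,3-dipolar cycloaddition of a nitrile sulfide to a carbonyl group.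

Note for later: what does "the barrier" of this one saddle point actually mean? How high is it in bare electronic energy? Where does it go once vibrations and a standard state enter? And how far does it move on the same geometries at other levels?

Here the level is ωB97M-V/def2-TZVP//B3LYP-D3(BJ)/def2-SVP in the gas phase, energies are told in electronic energy and a barrier is measured from the separated molecules, save where something else is named. Start from the plain number: the saddle point carries a 6.5 kcal/mol barrier in electronic energy above the separated molecules at ωB97M-V/def2-TZVP//B3LYP-D3(BJ)/def2-SVP in the gas phase.

Now through the kinds of energy, one at a time. Zero-point energy is the vibrational energy that a molecule keeps even in its lowest vibrational state. Including it, the calculation has a 7.2 kcal/mol barrier in electronic energy with zero-point energy above the separated molecules at ωB97M-V/def2-TZVP//B3LYP-D3(BJ)/def2-SVP in the gas phase. Enthalpy comes next, with a 6.8 kcal/mol barrier in enthalpy above the separated molecules at ωB97M-V/def2-TZVP//B3LYP-D3(BJ)/def2-SVP in the gas phase. Free energy is the next stop, and there the step has a 21.6 kcal/mol barrier in free energy (harmonic, 1 atm) above the separated molecules at ωB97M-V/def2-TZVP//B3LYP-D3(BJ)/def2-SVP in the gas phase. Worth noting the same move on the geometry's own level: going from electronic energy to free energy (harmonic, 1 atm) at B3LYP-D3(BJ)/def2-SVP in the gas phase raises the barrier, counted from the separated molecules, by 15.1 kcal/mol. Treating the low modes differently brings a 22.4 kcal/mol barrier in free energy (low modes after Grimme, 1 atm) above the separated molecules at ωB97M-V/def2-TZVP//B3LYP-D3(BJ)/def2-SVP in the gas phase. That move on the geometry's own level also has its own entry: going from electronic energy to free energy (low modes after Grimme, 1 atm) at B3LYP-D3(BJ)/def2-SVP in the gas phase raises the barrier, counted from the separated molecules, by 15.9 kcal/mol. Changing the standard state brings a 19.7 kcal/mol barrier in free energy (harmonic, 1 M) above the separated molecules at ωB97M-V/def2-TZVP//B3LYP-D3(BJ)/def2-SVP in the gas phase. With the other treatment of the low modes, the same change brings a 20.5 kcal/mol barrier in free energy (low modes after Grimme, 1 M) above the separated molecules at ωB97M-V/def2-TZVP//B3LYP-D3(BJ)/def2-SVP in the gas phase.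

On to the level of theory, with the atoms left where they are. Keeping the structures of the saddle point and of the minima on both sides as B3LYP-D3(BJ)/def2-SVP gave them, the barrier in electronic energy above the separated molecules in the gas phase is 2.5 kcal/mol at B3LYP-D3(BJ)/def2-SVP, 11.7 kcal/mol at B3LYP/6-31G(d), 8.8 kcal/mol at M06-2X/def2-TZVP and 6.5 kcal/mol at ωB97M-V/def2-TZVP. Counted against the geometry's own level, in electronic energy in the gas phase, the change from B3LYP-D3(BJ)/def2-SVP to B3LYP/6-31G(d)//B3LYP-D3(BJ)/def2-SVP raises the barrier, counted from the separated molecules, by 9.2 kcal/mol. Same reference, next level: in electronic energy in the gas phase, the change from B3LYP-D3(BJ)/def2-SVP to M06-2X/def2-TZVP//B3LYP-D3(BJ)/def2-SVP raises the barrier, counted from the separated molecules, by 6.3 kcal/mol.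

Last, where the ring closure leads. The path ends with a reaction energy of -29.7 kcal/mol in electronic energy between the minima at the two ends of the path at ωB97M-V/def2-TZVP//B3LYP-D3(BJ)/def2-SVP in the gas phase. The geometry's level gives a reaction energy of -18.2 kcal/mol in electronic energy between the minima at the two ends of the path at B3LYP-D3(BJ)/def2-SVP in the gas phase.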